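`O[C:8](O)=[O:4].C[C:3](C)=[C:2](C)C`

The ring of four reacting atoms at the saddle point, C2, C3, C8 and O4, is assembled from two molecules: `O[C:8](O)=[O:4].C[C:3](C)=[C:2](C)C>>C[C:3]1(C)[C:8](O)(O)[O:4][C:2]1(C)C`. The bonds that change in this step: a carbon-carbon bond forms, a carbon-oxygen bond forms, a carbon-carbon double bond becomes a single bond and a carbon-oxygen double bond becomes a single bond; the members of its class, steps that start from two molecules, drawn from a public data set and recomputed here, share this pattern. In the steps of one class the same bonds change and the same ones share an atom; the members have at most 10 non-hydrogen atoms. One molecule is carbonic acid, `[O:4]=[C:8](O)O`. Its carbon, C8, carries three oxygen atoms: two in hydroxyl groups and O4, joined to C8 by the double bond and to nothing else. The other is tetramethylethylene, `C[C:3](C)=[C:2](C)C`, an alkene whose double bond joins C2 to C3. Each of these two carbons bears two methyl groups and no hydrogen. Neither molecule carries a formal charge as drawn. C2 and C3 carry identical substituents, so the drawing allows two pairings of the alkene ends with C8 and O4, and both lead to one structure; the labels record the pairing of this step. C3-C8 forms between the alkene and the carbon of the acid, and C2-O4 forms between the alkene and the doubly bound oxygen of the acid. C2-C3 drops to a single bond, and C8-O4 drops to a single bond. The product, `C[C:2]1(C)[O:4][C:8](O)(O)[C:3]1(C)C`, is an oxetane, a saturated ring of one oxygen and three carbons. In it C8 bears two hydroxyl groups beside O4 and C3, while C2 and C3 each bear two methyl groups, and O4 is a ring ether oxygen between C8 and C2. In this class two molecules meet at the saddle point; its barriers here are measured from the separated molecules, at B3LYP-D3(BJ)/def2-SVP, on that level's own geometries and harmonic frequencies, each gas ideal at 1 atm, 298.15 K. Zero-point energy, thermal enthalpy and entropy all change on the way up; the first two changes, and minus the temperature times the third, make the electronic barrier a free energy of activation. The electronic barrier of this step, 52.1 kcal/mol, becomes 64.7 kcal/mol in free energy: the correction amounts to +12.6 kcal/mol. By itself the entropy term is +13.5 kcal/mol: two molecules that moved freely are one unit at the saddle point, and that motion is now vibration. In the 181 steps counted for this class the median correction is +13.7 kcal/mol, four in five from +12.1 kcal/mol to +15.3 kcal/mol; this step's correction lies inside that range. With only the electronic barrier of a further step in hand: add 13.7 kcal/mol, keep 1.6 kcal/mol as margin; at least four of five counted steps lay inside. Checked on this step itself: 65.8 kcal/mol from the rule, 64.7 kcal/mol from the calculation, a distance of 1.1 kcal/mol, inside the margin.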